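`[CH2:5]=[N+:2]=[N-:7].CC[C:4]#[C:1]C(=O)OC`

The bonds to be made and broken, named by the atom labels C5, C4, N7, C1 and N2, stand in the reaction as drawn: `[CH2:5]=[N+:2]=[N-:7].CC[C:4]#[C:1]C(=O)OC>>CC[C:4]1=[C:1](C(=O)OC)[N:7]=[N:2][CH2:5]1`. As drawn, from left to right, this step is a 1,3-dipolar cycloaddition of a diazo compound to an alkyne.

On the left, `[CH2:5]=[N+:2]=[N-:7]` is diazomethane, a chain of three atoms in the order C5, N2, N7. C5 carries two hydrogens, N2 a formal positive charge and N7 a formal negative charge. Its partner, `CC[C:4]#[C:1]C(=O)OC`, is an alkyne whose triple bond joins C4 and C1; C4 bears an ethyl group and C1 bears a methyl ester group. On the right stands one molecule, `CCC1=C(C(=O)OC)N=NC1`, a neutral ring of five atoms, three of them carbon and two nitrogen, with no formal charge on any atom.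

C5-C4 is a new bond, and it joins the carbon end of the chain to the ethyl-bearing carbon of the alkyne. N7-C1 is a new bond, and it joins the nitrogen end of the chain to the ester-bearing carbon. No link between two atoms is lost outright: C5-N2 drops to a single bond, and C4-C1, triple on the left, is a double bond on the right. The ester group therefore stands on the ring carbon bonded to N7, and the ethyl group on the ring carbon bonded to C5.

The energies are electronic, in the gas phase; the two levels differ in how the energy is computed, not in the structures: the geometries are those of B3LYP-D3(BJ)/def2-SVP; each reaction energy is taken between the separate, relaxed molecules of the two sides. For this step the calculation gives a reaction energy of -56.6 kcal/mol at B3LYP-D3(BJ)/def2-SVP and of -50.8 kcal/mol at B3LYP-D3(BJ)/def2-TZVP, a shift of +5.8 kcal/mol. Among the 479 steps counted for this class, the median shift is +5.4 kcal/mol and eight of ten fall between +4.5 kcal/mol and +7.5 kcal/mol; this step is among those counted and lies inside that span. As to a further step of the class, its reaction energy at B3LYP-D3(BJ)/def2-SVP plus 5.4 kcal/mol stands for the one at B3LYP-D3(BJ)/def2-TZVP, with a margin of 2.1 kcal/mol, as far as that span reaches from the median; the margin tells how well the one level can stand in for the other in this class, not how accurate either is. For this step the rule yields -56.6 kcal/mol plus 5.4 kcal/mol, that is -51.2 kcal/mol; the value computed at B3LYP-D3(BJ)/def2-TZVP is -50.8 kcal/mol; the difference, 0.4 kcal/mol, is inside the margin.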